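`COc1ccc([C@H:9]([O:4][CH:3]=[CH2:6])[CH:1]=[CH2:5])cc1`

C6-C5 and O4-C9 are my two bonds in `COc1ccc([C@H:9]([O:4][CH:3]=[CH2:6])[CH:1]=[CH2:5])cc1>>COc1ccc(/[CH:9]=[CH:1]/[CH2:5][CH2:6][CH:3]=[O:4])cc1`: C6-C5 forms, O4-C9 breaks. The step drawn here, read from left to right, is a Claisen-type [3,3]-sigmatropic rearrangement of an allyl vinyl or allyl aryl ether, sulfide or amine. I read the reactant atom by atom. C9 carries the ring with the methoxy group, and it also carries O4 and C1. O4 links C9 to C3. C3 is doubly bonded to C6. C1 is doubly bonded to C5. Now the product. It is one open chain: C9, C1, C5, C6, C3 and O4 in a row, with the aromatic ring on C9 and an aldehyde at the far end. Four more bonds change on the way. C3-O4 rises to a double bond. C9-C1 rises to a double bond. C6-C3 drops to a single bond. C1-C5 drops to a single bond.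

That is what the drawing gives me. Now the saddle point. It was optimised at B3LYP-D3(BJ)/def2-SVP in gas phase, and so were the minima on both sides. There the reacting atoms C9, O4, C3, C6, C5 and C1 form a ring of six atoms, in a chair. I have two open questions. How high is the barrier? And how far does its value differ from one level to another?

Unless the sentence names something else, read every energy as electronic energy at B3LYP-D3(BJ)/def2-SVP in the gas phase and every barrier as measured from the reactant at its lowest located minimum. The calculation gives a barrier of 23.3 kcal/mol above the reactant at its lowest located minimum, in electronic energy at B3LYP-D3(BJ)/def2-SVP in the gas phase. For the whole step I have a -21.3 kcal/mol reaction energy between the reactant and the product, each at its lowest located minimum, in electronic energy at B3LYP-D3(BJ)/def2-SVP in the gas phase.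

I take the other levels one at a time, each as a single point on those geometries. I begin with B3LYP/def2-SVP, which has the dispersion term left out. Its barrier is a barrier of 24.1 kcal/mol above the reactant at its lowest located minimum, in electronic energy at B3LYP/def2-SVP//B3LYP-D3(BJ)/def2-SVP in the gas phase. The step then comes with a -23.6 kcal/mol reaction energy between the reactant and the product, each at its lowest located minimum, in electronic energy at B3LYP/def2-SVP//B3LYP-D3(BJ)/def2-SVP in the gas phase. What is the dispersion term worth here? At B3LYP-D3(BJ)/def2-SVP, in electronic energy, the D3(BJ) dispersion term moves the barrier, counted from the reactant at its lowest located minimum, by 0.8 kcal/mol: the two values count as about the same.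

Next I change the basis set and go to B3LYP-D3(BJ)/def2-TZVP. I write down a barrier of 21.2 kcal/mol above the reactant at its lowest located minimum, in electronic energy at B3LYP-D3(BJ)/def2-TZVP//B3LYP-D3(BJ)/def2-SVP in the gas phase. The step comes with a -20.8 kcal/mol reaction energy between the reactant and the product, each at its lowest located minimum, in electronic energy at B3LYP-D3(BJ)/def2-TZVP//B3LYP-D3(BJ)/def2-SVP in the gas phase. Now I set this beside the geometry's own level. From B3LYP-D3(BJ)/def2-SVP to B3LYP-D3(BJ)/def2-TZVP//B3LYP-D3(BJ)/def2-SVP the barrier, counted from the reactant at its lowest located minimum, falls by 2.1 kcal/mol; both barriers are in electronic energy in the gas phase.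

One level remains: PBE0-D3(BJ)/def2-TZVP. Here I find a barrier of 24.7 kcal/mol above the reactant at its lowest located minimum, in electronic energy at PBE0-D3(BJ)/def2-TZVP//B3LYP-D3(BJ)/def2-SVP in the gas phase. The step comes with a -22.3 kcal/mol reaction energy between the reactant and the product, each at its lowest located minimum, in electronic energy at PBE0-D3(BJ)/def2-TZVP//B3LYP-D3(BJ)/def2-SVP in the gas phase. I make the same check against the geometry's own level. From B3LYP-D3(BJ)/def2-SVP to PBE0-D3(BJ)/def2-TZVP//B3LYP-D3(BJ)/def2-SVP the barrier, counted from the reactant at its lowest located minimum, rises by 1.4 kcal/mol; both barriers are in electronic energy in the gas phase.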